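One bond forms and one breaks in `C[C:7](=O)[O:1]/[CH:6]=[CH:5]\[C:9](c1ccccn1)=[O:4]>>C[C:7](=O)[O:4]/[C:9](c1ccccn1)=[CH:5]\[CH:6]=[O:1]`: O4-C7 is the new bond, and O1-C7 is lost. As drawn, from left to right, this step is a 1,5-shift of an acyl group between the two oxygens of an enol ester of a 1,3-dicarbonyl compound.

What is the reactant? It is `C[C:7](=O)[O:1]/[CH:6]=[CH:5]\[C:9](=[O:4])c1ccccn1`. The carbonyl carbon of its acetyl group is C7, which bears a methyl group and a carbonyl oxygen and is tied through O1 to C6. C6 carries one hydrogen and stands in a double bond to C5, which also carries one hydrogen. C5 is joined to the ketone carbon C9, and O4 is the carbonyl oxygen of C9. As drawn, O1 and C9 stand on the same side of the C5-C6 double bond.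

What else sits at the reacting atoms? C9 bears a pyridine ring, a six-membered ring bound through the carbon next to its ring nitrogen. C5 and C6 bear nothing beyond their hydrogens and their neighbours in the chain.

Where does the acetyl group go? It leaves O1 and arrives at O4, at the other end of the chain O1, C6, C5, C9, O4. Its methyl group and its carbonyl oxygen stay on C7.

What is new in the product? The product is `C[C:7](=O)[O:4]/[C:9](=[CH:5]\[CH:6]=[O:1])c1ccccn1`. C6-O1 rises to a double bond, which makes C6 an aldehyde carbon. C9-C5 rises to a double bond, while O4-C9 and C5-C6 each drop to a single bond. C9 now bears the pyridine ring and O4, and O4 carries the acetyl group. As drawn, O4 and C6 stand on the same side of the C9-C5 double bond.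

Barriers from the reactant at its lowest located minimum, in electronic energy, in the gas phase, on geometries optimised at B3LYP-D3(BJ)/def2-SVP. The barrier of this step: 19.5 kcal/mol at M06-2X/def2-TZVP; 17.4 kcal/mol at ωB97M-V/def2-TZVP; the move, -2.1 kcal/mol. Of its class 160 steps are computed alike: for them that move has a median of -2.1 kcal/mol, and eight of ten lie between -2.6 kcal/mol and -1.7 kcal/mol: this step lies inside that span. A next step of this class computed alike: its barrier at M06-2X/def2-TZVP plus the class's median, give or take 0.5 kcal/mol, is what to expect at ωB97M-V/def2-TZVP: it held in eight of ten or more of these steps. Tried on this step: 17.4 kcal/mol expected, 17.4 kcal/mol found at ωB97M-V/def2-TZVP: off by 0.0 kcal/mol, inside the allowance.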